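Student: How high is the barrier for shifting the ethyl group in `CCC(C)(O)OOC=O` over to the formyl carbon, and what does the saddle point look like?

Tutor: Let me begin with what somebody thought who saw the structures alone. To the forecaster this was an alkyl group shifting toward a carbonyl carbon, helped by a proton handed over at the same moment. The forecaster reasoned that the hydroxyl oxygen would push electron density toward the breaking carbon-carbon bond as its own carbon took on carbonyl character. It reasoned that the formyl oxygen would accept the proton, and that this should make the formyl carbon pull on the ethyl carbon. The forecaster pictured a large, flexible cyclic arrangement, and it thought that the ring itself would cost little. The forecaster argued that cleaving one carbon-carbon sigma bond and making another should be expensive, and that alkyl groups should shift less readily than hydrogen. From this it expected a high barrier. For the geometry, the forecaster expected the new carbon-carbon contact to be long. It thought that the hydroxyl should be acidic and the formyl oxygen basic, so that the oxygen-hydrogen bond should be clearly stretched. Bond making and bond breaking were expected to balance, so the guessed transition state was central.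

Now the structures themselves, written with labels: `C[C:7](OO[CH:1]=[O:9])([OH:5])[CH2:2]C>>C[C:7](OO[CH:1]([OH:9])[CH2:2]C)=[O:5]`. In the reactant, C7 bears a methyl group, the hydroxyl group made of O5 and H5, the methylene carbon C2 of the ethyl group, and one oxygen of the peroxide link. The other peroxide oxygen bears the formyl group, which is C1 with its double bond to O9. In the product, `C[CH2:2][CH:1]([OH:9])OO[C:7](C)=[O:5]`, four bonds differ. C7-C2 breaks and C2-C1 forms, so the ethyl group sits on the former formyl carbon. O5-H5 breaks and O9-H5 forms, so the hydrogen sits on the former formyl oxygen. C1-O9 drops to a single bond, and C7-O5 rises to a double bond. The six reacting atoms C7, C2, C1, O9, H5 and O5 close a ring at the transition state.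

What are the distances in that ring? The calculation gives 2.16 Å for C7-C2 and 1.06 Å for O5-H5 and 2.06 Å for C2-C1 and 1.39 Å for O9-H5 at the transition state. To put the four bonds on a common scale we need bond orders, and here charges are IAO charges and bond orders are Wiberg bond orders in the IAO basis, at B3LYP-D3(BJ)/def2-SVP on the data set's geometries. For the two carbon-carbon bonds the calculation gives a C7-C2 bond order of 0.40 at the transition state and a C2-C1 bond order of 0.45. For the two bonds to the hydrogen it gives an O5-H5 bond order of 0.59 and an O9-H5 bond order of 0.27. The two carbon-oxygen bonds show a C1-O9 bond order of 1.50 and a C7-O5 bond order of 1.29. As shares of the whole change: C7-C2 has made 59% of its change in bond order, and C2-C1 has made 46% of its change in bond order. For the hydrogen: O5-H5 has made 28% of its change in bond order, and O9-H5 has made 27% of its change in bond order. Comparing the hydrogen with the carbon skeleton: at the transition state, O5-H5 is less advanced than C7-C2, and at the transition state, O9-H5 is less advanced than C2-C1. Over the ring as a whole, on average the four forming and breaking bonds stand at 40% of their change in bond order at the transition state. The charges give a charge of -0.36 e on C2, set between a charge of 0.47 e on C7 and a charge of 0.32 e on C1.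

Now to your question about the height. A word on conventions: the level is B3LYP-D3/TZVP in the gas phase and the energies are given in electronic energy, unless something else is named; a barrier is counted from the reactant as the data set optimised it on its own. The saddle point and the energies, at B3LYP-D3/TZVP, come from the RGD1 data set, which assigned the saddle point to this reaction with a trained classifier and reports no path followed from it at a DFT level; ours, on the data set's geometries, are the bond orders and charges, at B3LYP-D3(BJ)/def2-SVP. The data set lists this step in the opposite direction: the side told here as the reactant is the one that it lists as the product, and the barrier told here is counted from the data set's own energies of the saddle point and of that side. The calculation gives a barrier of 77.2 kcal/mol in electronic energy at B3LYP-D3/TZVP in the gas phase (above the reactant as the data set optimised it on its own). Between the two sides it gives a -3.8 kcal/mol reaction energy in electronic energy at B3LYP-D3/TZVP in the gas phase (between the molecules of the two sides, each as the data set optimised it on its own). For the way back it gives a reverse barrier of 80.9 kcal/mol in electronic energy at B3LYP-D3/TZVP in the gas phase (above the product as the data set optimised it on its own).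

That leaves the comparison, item by item. On the barrier: the blind forecast of 42.0 kcal/mol for the barrier in electronic energy at B3LYP-D3/TZVP in the gas phase (above the reactant as the data set optimised it on its own) came out 35.2 kcal/mol too low. On the new carbon-carbon bond: the blind forecast of 2.15 Å for C2-C1 at the transition state came out 0.09 Å too long, which counts as a hit. On the hydroxyl bond: the forecast of 1.25 Å for O5-H5 came out 0.19 Å too long. On the position of the saddle point: the blind forecast that the transition state would be central holds: the saddle point is central.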